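`C[N:7]([SiH3:8])[C:2](OCc1ccccc1)=[O:1]`

The bond to be made is Si8-O1 and the bond to be broken is Si8-N7, in the reaction `C[N:7]([SiH3:8])[C:2](OCc1ccccc1)=[O:1]>>C/[N:7]=[C:2](\OCc1ccccc1)[O:1][SiH3:8]`. The step drawn here, read from left to right, is a 1,3-shift of a silyl group from nitrogen to oxygen. The reactant `C[N:7]([SiH3:8])[C:2](=[O:1])OCc1ccccc1` has a single nitrogen, N7, and it carries three groups: a methyl group, the silyl group through Si8, and the carbonyl carbon C2. C2 in turn has three neighbours: N7, the carbonyl oxygen O1, and a benzyloxy oxygen that the drawing leaves without a label. The reactant is thus a benzyl carbamate, with N7 bearing no hydrogen. Si8 bears three hydrogens, and its one bond to a heavy atom in the reactant is the bond to N7. O1 is bonded to C2 alone, by a double bond, while N7 is bonded to C2 by a single bond. N7, C2 and O1 form a chain of three atoms, with Si8 on the nitrogen end of that chain in the reactant. The benzyloxy oxygen is joined through a methylene group to a phenyl ring of six carbons, and the drawing changes none of these bonds. The methyl group also stays on N7 as drawn. Reactant and product are isomers. In the same step, Si8-N7 breaks, Si8-O1 forms, N7-C2 rises to a double bond and C2-O1 drops to a single bond. The product `C/[N:7]=[C:2](/[O:1][SiH3:8])OCc1ccccc1` is new in its Si8-O1 bond and its N7-C2 double bond: N7 bears the methyl group and C2, and C2 bears N7, the silyloxy oxygen O1 and the benzyloxy oxygen. Counted from the reactant at its lowest located minimum; in this class one molecule passes through the saddle point; all at B3LYP-D3(BJ)/def2-SVP in the gas phase, the geometries and harmonic frequencies too. Vibrations keep half a quantum each even at absolute zero: the zero-point energy; its change on the way to the saddle point goes into the barrier. A correction of -0.5 kcal/mol leads from 20.3 kcal/mol in electronic energy to 19.8 kcal/mol with zero-point energy. In the 104 reactions counted for this class the median correction is -0.5 kcal/mol, four in five from -0.8 kcal/mol to -0.3 kcal/mol. Among these reactions a correction of -0.5 kcal/mol brought the electronic barrier to the one with zero-point energy, within a margin of 0.3 kcal/mol, in at least four cases in five. Here: 19.8 kcal/mol with the median correction, 19.8 kcal/mol by the calculation: 0.0 kcal/mol apart, inside the margin.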